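Let us begin with what the forecaster could see: the drawn structures, the two bonds that change, the level and the medium. What it could not see was any number from the calculation. Here is the step on the board: `COc1cc(N)c(Cl)cc1C(=O)N[C@@H]1CC[N:2](CCC[CH2:4][Br:1])[C@@H](C)[C@@]12CC[C@H]2C>>COc1cc(N)c(Cl)cc1C(=O)N[C@@H]1CC[N+:2]2(CCC[CH2:4]2)[C@@H](C)[C@@]12CC[C@H]2C.[Br-:1]`.

What happens here is a displacement of bromide by an amine of the same chain, which closes a ring.

Reading the drawing, we find that C4 is the methylene at the far end of the four-carbon chain on N2, and that it carries Br1. N2-C4 forms and C4-Br1 breaks. The product has one new five-membered ring, and bromide stands beside it as the anion. The ring nitrogen bears a formal positive charge there. The aryl amide lies outside the two bonds that change.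

The forecaster reasoned that two neutral centres would become a separated cation and anion in the gas phase. That should make the step harder, and it should make the transition state late and strongly polarised. The forecaster thought the four-carbon tether would suit a five-membered closure. It judged that an open methylene and a good leaving group should help as well. Against that, it expected the methyl-bearing ring carbon and the nearby spiro cyclobutane to make the quaternary centre at N2 costly. The forecaster concluded that these effects should balance at one free energy barrier. For the transition state, it expected C4-Br1 to be stretched beyond its normal length. It expected N2-C4 to be longer than the final bond, but the forecaster thought the late character and the ring constraint would keep it fairly short.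

Now we turn to the calculation. Behind the coordinates and energies stands a neural network potential named OrbMol v2. The measure is gas-phase free energy (298 K and 1 atm, Grimme's treatment of low modes), from the starting minimum.

How high is the climb? The calculation yields a barrier that comes to 25.2 kcal/mol. The blind guess of 22.0 kcal/mol for the barrier ended up 3.2 kcal/mol too low. For the step as a whole we find a 3.0 kcal/mol reaction energy between the two end minima, the products staying together as an ion pair. A single starting conformer lies behind the barrier.

Next come the two changing bonds. The Wiberg bond orders were taken from GFN2-xTB. The computed structure has a bond order of 0.34 for N2-C4 in the transition state beside a bond order of 0.54 for C4-Br1.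

Take the carbon-bromine bond: we read a C4-Br1 distance of 1.96 Å at the reactant end and a C4-Br1 distance of 2.51 Å in the transition state. The guess of 2.52 Å for C4-Br1 turned out 0.01 Å too long.

For the nitrogen-carbon bond, the optimised structures have N2-C4 measuring 1.51 Å at the end of the path and an N2-C4 distance of 2.04 Å at the saddle. The forecast of 2.08 Å for N2-C4 turned out 0.04 Å too long. The potential aims to copy ωB97M-V with def2-TZVPD. The reaction energy is uphill only because nothing solvates the ions in the gas phase: in a polar solvent such a ring closure runs downhill, to the ammonium salt.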